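`F/[CH:6]=[CH:2]/[CH:4]=[CH2:7].CC(C)[CH:9]=[O:3]`

Fluorine sits on C6, one end of the diene, and C6 also carries one hydrogen. The other end, C7, is a plain methylene with two hydrogens and no substituent. Between them stand C2 and C4, each with one hydrogen. On the aldehyde, C9 carries the isopropyl group and one hydrogen, and O3 is bonded to C9 alone. The four diene carbons run C6, C2, C4, C7, and the partner brings the two atoms C9 and O3.

The diene is `C=C/C=C/F` and the aldehyde is `CC(C)C=O`. With labels on the reacting atoms, the whole change is `F/[CH:6]=[CH:2]/[CH:4]=[CH2:7].CC(C)[CH:9]=[O:3]>>CC(C)[C@@H:9]1[C@@H:6](F)[CH:2]=[CH:4][CH2:7][O:3]1`.

Note to self, what happens at these atoms. Two bonds form, both between the two molecules: C6-C9 forms between the fluorine-bearing end and the carbonyl carbon, and C7-O3 forms between the methylene end and the oxygen. In the same step C9-O3 drops to a single bond, C6-C2 and C4-C7 each drop to a single bond, and C2-C4 rises to a double bond. No bond breaks outright, and every atom keeps the neighbours it had.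

The product is `CC(C)[C@H:9]1[O:3][CH2:7][CH:4]=[CH:2][C@@H:6]1F`, a six-membered ring with one oxygen in it. Walking round the ring: O3, C9, C6, C2, C4, C7, and back to O3. The isopropyl group stays on C9, now a ring carbon next to the oxygen. The fluorine stays on C6, the ring carbon between C9 and the ring double bond C2-C4. C7 is the ring methylene, between C4 and O3, with its two hydrogens. The two substituents end up on neighbouring ring carbons, and C9 and C6 are both drawn as stereocentres, each with one hydrogen.

For this reaction's class there is a card, counted over 36 reactions that we computed ourselves; as drawn, each is a hetero-Diels-Alder reaction of a diene with a heterodienophile, and each has a path that joins its two ends; all of them are computed here along the path that takes the exo approach, and pair butadiene or a 1-substituted open-chain diene with an aliphatic aldehyde. The level is ωB97M-V/def2-TZVP//B3LYP-D3(BJ)/def2-SVP in the gas phase, the energies are electronic, and a barrier counts from the separated molecules. Eight of ten barriers of the card lie between 21.1 kcal/mol and 30.8 kcal/mol; the median is 27.4 kcal/mol. As an estimate for a member left out, the median of the others has a mean absolute error of 2.8 kcal/mol; for 50% of the members it lies within two kcal/mol. For this reaction the estimate, the median of the other members, is 27.4 kcal/mol. Calculated, the barrier is 28.4 kcal/mol. Among the card's barriers this one lies inside the span that holds eight of ten. The estimate missed by 1.0 kcal/mol, too low; that is smaller than the card's mean error of 2.8 kcal/mol. At the saddle point, C6-C9: between 2.00 Å and 2.19 Å in eight of ten of the card's reactions, 2.08 Å by the card's estimate, 2.06 Å in the calculation; C7-O3: between 1.87 Å and 2.05 Å in eight of ten of the card's reactions, 1.97 Å by the card's estimate, 2.01 Å in the calculation. As judged by how far its bonds have changed, the saddle point is central.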